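Let us begin with what we can read off the board. We have `C[C:6]#[C:3]C.CC[S:5][OH:1]>>CC[S@@:5](/[C:3](C)=[CH:6]/C)=[O:1]`. On the left stands the alkyne `C[C:6]#[C:3]C`, with a methyl group on each of C3 and C6, beside `CC[S:5][OH:1]`, where S5 bears an ethyl group and O1, and O1 bears H1. Reading across to the right, we see that C3-S5 forms, C6-H1 forms and O1-H1 breaks.

Now we make one change. We take the ethyl group off S5 and put a pentafluorophenyl group in its place, giving `[OH:1][S:5]c1c(F)c(F)c(F)c(F)c1F`, and we keep the alkyne as it is. The change sits on S5 itself, an atom that gains a bond in this step, and O1, which gives up H1, is the neighbour of S5. What does this one change do to the barrier? What happens at S5, and what happens to the hydrogen that travels from O1 to C6? Where does each member end up?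

For the energies we agree on one convention: here the level is ωB97M-V/def2-TZVP//B3LYP-D3(BJ)/def2-SVP in the gas phase, energies are told in electronic energy and a barrier is measured from the separated molecules, save where something else is named. In the calculation, going from the pentafluorophenyl member to the ethyl member lowers the barrier in electronic energy above the separated molecules at ωB97M-V/def2-TZVP//B3LYP-D3(BJ)/def2-SVP in the gas phase by 2.1 kcal/mol, from 19.2 kcal/mol to 17.1 kcal/mol.

Now we turn to each transition state, and for what comes up there, the charges are IAO charges and the bond orders are of Wiberg's kind, in the IAO basis, at B3LYP-D3(BJ)/def2-SVP. The changed group stands on S5. The bond to ask about now is C3-S5. C3-S5 at the transition state of the pentafluorophenyl member, 2.45 Å, is longer than that bond at the transition state of the ethyl member, 2.39 Å. On S5 itself, the charge on S5 at the transition state of the ethyl member, 0.58 e, is more negative than that at the transition state of the pentafluorophenyl member, 0.65 e.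

Then we turn to H1. At the oxygen end, O1-H1 at the transition state of the pentafluorophenyl member, 1.24 Å, is longer than that bond at the transition state of the ethyl member, 1.19 Å, and at the carbon end, C6-H1 at the transition state of the pentafluorophenyl member, 1.36 Å, is shorter than that bond at the transition state of the ethyl member, 1.42 Å. How evenly does each member pass this hydrogen across? O1-H1 and C6-H1 are about equally far along at the transition state of the pentafluorophenyl member, and O1-H1 and C6-H1 are about equally far along at the transition state of the ethyl member. At C6, the charge on C6 at the transition state of the ethyl member, -0.19 e, is more negative than that at the transition state of the pentafluorophenyl member, -0.16 e. Looking at the remaining atoms, the two members are about the same in the charge on O1 and the charge on H1, all at the transition state. The transition state is central in both members.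

Where does each member end up? The reaction energy in electronic energy between the separate, relaxed molecules of the two sides at ωB97M-V/def2-TZVP//B3LYP-D3(BJ)/def2-SVP in the gas phase for the ethyl member, -27.6 kcal/mol, is lower than that for the pentafluorophenyl member, -23.7 kcal/mol.

Does the barrier go along with the C3-S5 distance at the transition state?

In this pair the lower barrier in electronic energy above the separated molecules at ωB97M-V/def2-TZVP//B3LYP-D3(BJ)/def2-SVP in the gas phase goes with the shorter C3-S5 distance at the transition state.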